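The bonds we have to make and break can be read off `Fc1c(F)c(F)c([N:7]=[N+:5]=[N-:8])c(F)c1F.c1coc([C:3]#[CH:1])c1>>Fc1c(F)c(F)c(-[n:7]2[n:5][n:8][c:3](-c3ccco3)[cH:1]2)c(F)c1F`. N7-C1 forms and N8-C3 forms, and the drawing holds none that breaks. As drawn, from left to right, this step is a 1,3-dipolar cycloaddition of an azide to an alkyne.

Let us walk along the structures on the board. On the left, N7 carries the ring with five fluorines, N5 stands in the middle of the azide chain, and N8 is the end of that chain. In the alkyne, C1 bears the hydrogen and C3 bears the furan ring. N7 has to reach C1, and N8 has to reach C3. The new ring in the product has five members.

Between these two sides we have a saddle point, and it was optimised at B3LYP-D3(BJ)/def2-SVP, as were the minima on both sides. Every other level we write up is a single point on those geometries. So two questions stand open. How high is the saddle point above the separated molecules? And how far does that number differ from level to level? We settle our terms now: what follows is electronic energy at B3LYP-D3(BJ)/def2-SVP in the gas phase, with each barrier counted from the separated molecules, wherever nothing else is named.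

We start with the shifts and keep the barriers themselves for the next round. Three of the levels on our list share the name in front of the slash, and we take those basis set by basis set. For the opening entry, going from B3LYP-D3(BJ)/def2-SVP to M06-2X/6-31G(d)//B3LYP-D3(BJ)/def2-SVP, in electronic energy in the gas phase, raises the barrier, counted from the separated molecules, by 4.3 kcal/mol. Next on the board, going from B3LYP-D3(BJ)/def2-SVP to M06-2X/6-311+G(d,p)//B3LYP-D3(BJ)/def2-SVP, in electronic energy in the gas phase, raises the barrier, counted from the separated molecules, by 6.2 kcal/mol. The third entry of that group has a shift of its own: going from B3LYP-D3(BJ)/def2-SVP to M06-2X/def2-TZVP//B3LYP-D3(BJ)/def2-SVP, in electronic energy in the gas phase, raises the barrier, counted from the separated molecules, by 8.8 kcal/mol. One level remains, and here going from B3LYP-D3(BJ)/def2-SVP to PBE0-D3(BJ)/def2-SVP//B3LYP-D3(BJ)/def2-SVP, in electronic energy in the gas phase, moves the barrier, counted from the separated molecules, by 0.2 kcal/mol: the two values count as about the same.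

Now the barriers, in the same order, beginning where the saddle point was found. For the structure as optimised, the calculation gives a barrier of 11.2 kcal/mol above the separated molecules, in electronic energy at B3LYP-D3(BJ)/def2-SVP in the gas phase. Beside it we write a barrier of 15.5 kcal/mol above the separated molecules, in electronic energy at M06-2X/6-31G(d)//B3LYP-D3(BJ)/def2-SVP in the gas phase. Under that comes a barrier of 17.4 kcal/mol above the separated molecules, in electronic energy at M06-2X/6-311+G(d,p)//B3LYP-D3(BJ)/def2-SVP in the gas phase. Then we note a barrier of 20.0 kcal/mol above the separated molecules, in electronic energy at M06-2X/def2-TZVP//B3LYP-D3(BJ)/def2-SVP in the gas phase. The column closes with a barrier of 11.4 kcal/mol above the separated molecules, in electronic energy at PBE0-D3(BJ)/def2-SVP//B3LYP-D3(BJ)/def2-SVP in the gas phase.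

That leaves the far side of the saddle point, the product with its new ring set against the two starting molecules. What reaction energy belongs to each level? We begin again with the level of the geometry, where the calculation finds a -70.8 kcal/mol reaction energy between the separate, relaxed molecules of the two sides, in electronic energy at B3LYP-D3(BJ)/def2-SVP in the gas phase. Beside it stands a -76.3 kcal/mol reaction energy between the separate, relaxed molecules of the two sides, in electronic energy at M06-2X/6-31G(d)//B3LYP-D3(BJ)/def2-SVP in the gas phase. Then comes a -70.7 kcal/mol reaction energy between the separate, relaxed molecules of the two sides, in electronic energy at M06-2X/6-311+G(d,p)//B3LYP-D3(BJ)/def2-SVP in the gas phase. We add a -68.0 kcal/mol reaction energy between the separate, relaxed molecules of the two sides, in electronic energy at M06-2X/def2-TZVP//B3LYP-D3(BJ)/def2-SVP in the gas phase. Our last line on the board is a -80.0 kcal/mol reaction energy between the separate, relaxed molecules of the two sides, in electronic energy at PBE0-D3(BJ)/def2-SVP//B3LYP-D3(BJ)/def2-SVP in the gas phase.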